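`C=CC[N+:7](=[CH2:2])[O-:5].C[C:6]#[CH:3]>>C=CC[N:7]1[CH2:2][C:6](C)=[CH:3][O:5]1`

`C=CC[N+:7](=[CH2:2])[O-:5].COC[C:6]#[CH:3]>>C=CC[N:7]1[CH2:2][C:6](COC)=[CH:3][O:5]1`

Read from left to right, both reactions drawn here are of one class: each is a 1,3-dipolar cycloaddition of a nitrone to an alkyne.

The single change between the two structures is one group on the alkyne: the methyl member has a methyl group on C6, and the methoxymethyl member has a methoxymethyl group there. The nitrone is common to both. Its nitrogen, N7, bears an allyl group, a double bond to the methylene carbon C2, and the oxygen O5; N7 has a formal plus charge and O5 a formal minus charge. Each alkyne is terminal, with a hydrogen on C3 and the varied group on C6. Two bonds form in both reactions: C2-C6 and O5-C3. No bond breaks as drawn. C2-N7 drops to a single bond, and C6-C3 drops to a double bond. The varied group is attached directly to C6, an atom that gains a bond. In the methoxymethyl member, the group's oxygen stands two bonds from C6. Each product is a neutral ring of five atoms, running N7, C2, C6, C3, O5 and back to N7. The allyl group stays on N7, its own double bond untouched, and the varied group stays on C6.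

One set of geometries, from B3LYP-D3(BJ)/def2-SVP, serves both levels; every barrier below is an electronic energy in the gas phase; the two barriers have one kind of zero: the separated molecules; two barriers that lie 1.0 kcal/mol or less apart count as too close to call.

At B3LYP/def2-SVP, the methyl member has a barrier of 16.4 kcal/mol and the methoxymethyl member one of 13.4 kcal/mol; the gap is 3.0 kcal/mol, and the lower barrier is the methoxymethyl member's.

For the methyl member the barrier at B3LYP-D3(BJ)/def2-SVP is 10.3 kcal/mol, for the methoxymethyl member it is 5.4 kcal/mol; between the two lies a gap of 4.9 kcal/mol, the methoxymethyl member being the lower.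

The methyl member's barrier moves by -6.1 kcal/mol from B3LYP/def2-SVP to B3LYP-D3(BJ)/def2-SVP, the methoxymethyl member's by -8.0 kcal/mol; with its sign, as the methoxymethyl member's barrier less the methyl member's, the gap reads -3.0 kcal/mol and then -4.9 kcal/mol: a move of 1.9 kcal/mol.

Taking the counted pairs of the class together, 266 pairs of 274 reactions, the same change of level moves a barrier by 7.4 kcal/mol in the median and a pair's gap by 0.6 kcal/mol, sizes without sign; eight of ten gaps move by 1.1 kcal/mol or less; the order that is called at B3LYP/def2-SVP, in 181 pairs, stands at B3LYP-D3(BJ)/def2-SVP in 157, is turned round in 2 and is too close to call in 22; this pair is one of those counted.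

When a further pair of the class is taken up, the gap at B3LYP-D3(BJ)/def2-SVP is usually found within 1.1 kcal/mol of the gap at B3LYP/def2-SVP; the barriers themselves move at least twice as far: 7.4 kcal/mol in the median against 0.6 kcal/mol; what is counted is how the change of level carries through a pair, not the error of either level.

Worked on this pair: a move of 1.9 kcal/mol, beyond the 1.1 kcal/mol that eight of ten keep; and the order stands: the lower barrier is the methoxymethyl member's at B3LYP/def2-SVP and at B3LYP-D3(BJ)/def2-SVP.

How often such an estimate holds was counted on some computed cases of the class; for further cases it may hold less often.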